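Notes to self on this pair, starting from the drawings. The phenyl member is `c1ccc([CH:1]=[N+:7]=[N-:9])cc1.COC[C:3]#[CH:4]>>COC[C:3]1=[CH:4][N:9]=[N:7][C@H:1]1c1ccccc1`, and the acetyl member is `CC(=O)[CH:1]=[N+:7]=[N-:9].COC[C:3]#[CH:4]>>COC[C:3]1=[CH:4][N:9]=[N:7][C@H:1]1C(C)=O`. The alkyne `[CH:4]#[C:3]COC` stands in both, with its methoxymethyl group on C3 and a hydrogen on C4. The diazo carbon C1 bears a phenyl group in `[N-:9]=[N+:7]=[CH:1]c1ccccc1` and an acetyl group in `CC(=O)[CH:1]=[N+:7]=[N-:9]`. That is the one change, and it sits directly on an atom that gains a bond. Two bonds form, C1-C3 and N9-C4. C1-N7 drops to a single bond, and C3-C4 drops from a triple to a double bond. The product ring has five atoms: C1, C3, C4, N9 and N7.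

From the structures alone, the forecaster reasoned that the alkyne was an ordinary partner, so the diazo compound should govern the barrier. It reasoned that the acetyl group would pull electron density out of the diazo unit and make it a poorer nucleophile toward a neutral alkyne. The forecaster expected the phenyl ring to withdraw less and to leave C1 more nucleophilic. The forecaster expected the phenyl member to have the lower barrier and guessed a size for the gap.

Energies are given in electronic energy at ωB97M-V/def2-TZVP//B3LYP-D3(BJ)/def2-SVP in the gas phase and a barrier is counted from the separated molecules, unless something else is named. On the direction, the blind forecast that the phenyl member would have the lower barrier holds: the barrier in electronic energy above the separated molecules at ωB97M-V/def2-TZVP//B3LYP-D3(BJ)/def2-SVP in the gas phase for the phenyl member, 13.1 kcal/mol, is lower than that for the acetyl member, 17.7 kcal/mol. The blind forecast of 4.0 kcal/mol for the gap by which the phenyl member would lie below the other, both barriers taken in electronic energy above the separated molecules at ωB97M-V/def2-TZVP//B3LYP-D3(BJ)/def2-SVP in the gas phase, came out 0.6 kcal/mol too small, which counts as a hit. In the calculation, the barrier in electronic energy above the separated molecules at ωB97M-V/def2-TZVP//B3LYP-D3(BJ)/def2-SVP in the gas phase of the acetyl member lies 4.6 kcal/mol above that of the phenyl member.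

Now the two transition states. In both members the reacting atoms form a ring of five atoms. The acetyl one is s-trans, with the oxygen of the carbonyl group on the side of its bond to C1 away from the double bond C1-N7. By bond order is meant the Wiberg bond order in the IAO basis, by charge the IAO charge, at B3LYP-D3(BJ)/def2-SVP. Overall, the transition state is early in both members.

The changed group sits on C1. The bond to ask about now is C1-C3. The two members are about the same in the C1-C3 distance, the charge on C3 and the charge on C4, all at the transition state. Then N9-C4, on the other end of the diazo unit: N9-C4 at the transition state of the phenyl member, 2.27 Å, is longer than that bond at the transition state of the acetyl member, 2.19 Å. The phenyl saddle point has C1-C3 at 2.25 Å and N9-C4 at 2.27 Å at the transition state of the phenyl member. The acetyl saddle point has C1-C3 at 2.27 Å and N9-C4 at 2.19 Å at the transition state of the acetyl member, and at the transition state of the acetyl member, C1-C3 and N9-C4 are about equally far along.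

Next, the charges on the two atoms of the diazo unit that gain a bond. At the carbon that carries the group, the charge on C1 at the transition state of the phenyl member, -0.12 e, is more positive than that at the transition state of the acetyl member, -0.18 e. At the terminal nitrogen, the charge on N9 at the transition state of the phenyl member, -0.09 e, is more negative than that at the transition state of the acetyl member, -0.06 e.

Where does the step end? For the two sides of the reaction, the computed result is that the reaction energy in electronic energy between the separate, relaxed molecules of the two sides at ωB97M-V/def2-TZVP//B3LYP-D3(BJ)/def2-SVP in the gas phase for the phenyl member, -54.6 kcal/mol, is lower than that for the acetyl member, -51.0 kcal/mol.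

Does the N9-C4 distance at the transition state go along with the barrier here?

In this pair the lower barrier in electronic energy above the separated molecules at ωB97M-V/def2-TZVP//B3LYP-D3(BJ)/def2-SVP in the gas phase goes with the longer N9-C4 distance at the transition state.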